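I start with the drawing: `C[C:7](C)=[S+:2][O-:9].CS[C:8]#[C:5]C>>CS[C:8]1=[C:5](C)[O:9][S:2][C:7]1(C)C`. Partner A is `C[C:7](C)=[S+:2][O-:9]`, which bears S2, C7 and O9, and partner B is `C[C:5]#[C:8]SC`, which bears C5 and C8. In partner A, C7 carries two methyl groups and a double bond to S2; S2 bears the formal plus charge and O9 the formal minus charge. In partner B, C8 carries a methylthio group, C5 carries a methyl group, and a triple bond joins them. As drawn, from left to right, this step is a 1,3-dipolar cycloaddition of a sulfine (a thiocarbonyl oxide) to an alkyne.

Now the bookkeeping. C7-C8 forms and O9-C5 forms: two new bonds. The product holds a five-membered ring. C7-S2 drops to a single bond. The drawing shows C8-C5 as a triple bond on the left and a double bond on the right. S2-O9 is drawn single on both sides, and I leave it open for now. Three questions stand. How long are the new contacts at the saddle point? How far has each new bond come there? What does the climb cost?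

I go to the transition state. It shows 2.33 Å for C7-C8 and 2.08 Å for O9-C5 at the transition state. The product end of the path has a C7-C8 distance of 1.53 Å at the product end of the path and an O9-C5 distance of 1.35 Å. That gives me both ends of the scale.

Now I want a position on the path. By bond order is meant the Wiberg bond order in the IAO basis, by charge the IAO charge, at B3LYP-D3(BJ)/def2-SVP. The bond order of C7-C8 at the transition state, 0.30, and that of O9-C5, 0.32, are about the same. On average the two forming bonds stand at 30% of their change in bond order at the transition state, and this is an early transition state. What of the bonds the partners brought along? At the saddle point I read a C7-S2 bond order of 1.32 at the transition state, a C8-C5 bond order of 2.33 and an S2-O9 bond order of 1.13. Does the path pause anywhere? Along the path the bonds change in one stage.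

I am ready for energies. Here the level is ωB97M-V/def2-TZVP//B3LYP-D3(BJ)/def2-SVP in the gas phase, energies are told in free energy (low modes after Grimme, 1 M) and a barrier is measured from the complex of the two partners, save where something else is named. How high is the climb? The calculation gives a 30.9 kcal/mol barrier at ωB97M-V/def2-TZVP//B3LYP-D3(BJ)/def2-SVP in the gas phase, in free energy (low modes after Grimme, 1 M), above the complex of the two partners. What does it cost to bend each partner into shape? The electronic distortion energy of partner A at B3LYP-D3(BJ)/def2-SVP in the gas phase, 14.0 kcal/mol, and that of partner B, 13.1 kcal/mol, are about the same. And what do the bent partners get back from each other? The 14.0 kcal/mol of electronic energy to distort partner A, the 13.1 kcal/mol of electronic energy to distort partner B and the electronic interaction energy of -15.6 kcal/mol between them add up to the barrier of 11.5 kcal/mol in electronic energy above the separated molecules at B3LYP-D3(BJ)/def2-SVP in the gas phase.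

One question remains: where does the step end? The path closes with a reaction energy of -37.0 kcal/mol at ωB97M-V/def2-TZVP//B3LYP-D3(BJ)/def2-SVP in the gas phase, in free energy (low modes after Grimme, 1 M), between the minima at the two ends of the path.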